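Look at the groups around the reacting atoms in this reaction, as drawn: `COC(=O)[C:3]([C:9](C1CCCC1)=[CH2:8])=[N+:6]=[N-:2]>>COC(=O)[C:3]1=[C:9](C2CCCC2)[CH2:8][N:2]=[N:6]1`. As drawn, from left to right, this step is a 1,5-electrocyclisation of a vinyldiazo compound to a 3H-pyrazole. What does C3 carry? It is the diazo carbon, and it bears the methyl ester group as well as C9 and N6. N6 is the central nitrogen, with the formal positive charge, and N2 is the terminal nitrogen, with the formal negative charge. And what sits on C9? You find a cyclopentyl group there, and a double bond to C8, a methylene end with two hydrogens. The reactant is an open chain of five atoms, with N2 at one end and C8 at the other. Which bond is new? C8-N2 forms and joins those two ends. C9-C3 rises to a double bond, and C8-C9 and C3-N6 drop to single bonds. The product has a new five-membered ring, in which C8 is a ring methylene bonded to N2.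

Gas phase, electronic energies, barriers from the reactant at its lowest located minimum; the geometries come from B3LYP-D3(BJ)/def2-SVP. At B3LYP/def2-SVP this step's barrier is 25.6 kcal/mol, at B3LYP-D3(BJ)/def2-SVP 26.0 kcal/mol: a move by +0.4 kcal/mol. Over 65 steps of the class, computed alike, that change has a median of -0.3 kcal/mol; its middle eight tenths run from -0.7 kcal/mol to -0.1 kcal/mol: this step lies over the upper end of that span. In the median the class hardly moves, by -0.3 kcal/mol: what matters is the allowance; the barrier at B3LYP-D3(BJ)/def2-SVP of a next step computed alike is estimated by its barrier at B3LYP/def2-SVP with the class's median added, give or take 0.4 kcal/mol: of the steps counted, eight of ten or more bear that out. With nothing added this step's barriers at B3LYP/def2-SVP and at B3LYP-D3(BJ)/def2-SVP lie 0.4 kcal/mol apart; the sum with the median, 25.3 kcal/mol, is 0.7 kcal/mol off, outside the allowance; here the barrier at B3LYP/def2-SVP taken as it is lies nearer than the sum. This step is one of the 65 steps counted.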